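The bonds to be made in `COC[N:6]=[N+:4]=[N-:8].C[C:3]1=[CH:9]C1>>COC[N:6]1[N:4]=[N:8][C@:3]2(C)C[C@H:9]12` are N6-C9 and N8-C3, and the drawing shows no bond broken outright. As drawn, from left to right, this step is a 1,3-dipolar cycloaddition of an azide to an alkene.

The azide is methoxymethyl azide, `COC[N:6]=[N+:4]=[N-:8]`. Its three nitrogen atoms form an unbranched chain: N6 is the substituted end, N4 is the central atom with a formal positive charge, and N8 is the terminal atom with a formal negative charge. N6 is attached to a methylene group, and the carbon of that group also bears the oxygen of a methoxy group. The alkene is methylcyclopropene, `C[C:3]1=[CH:9]C1`, a ring of three carbon atoms. C3 and C9 are joined by the double bond, and the third ring member is a methylene group bonded to both. C3 carries a methyl group and no hydrogen, whereas C9 carries one hydrogen. The two alkene carbons are thus distinct, and the drawing pairs them with the azide ends in one particular way: the substituted end N6 is joined to the hydrogen-bearing C9, and the terminal N8 to the methyl-bearing C3. As drawn, N6-N4 drops to a single bond and C9-C3 drops to a single bond.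

New in the product, `COC[N:6]1[N:4]=[N:8][C@:3]2(C)C[C@H:9]12`, is a five-membered ring of three nitrogen atoms and two carbon atoms, fused along C9-C3 to the three-membered ring. A double bond joins N4 and N8, the formal charges of the azide are gone, and C3 and C9 are drawn with defined configuration.

Both barriers are electronic energies in the gas phase, counted from the separated molecules, on geometries from B3LYP-D3(BJ)/def2-SVP. -2.5 kcal/mol: by so much this step's barrier moves from M06-2X/def2-TZVP, 18.1 kcal/mol, to ωB97M-V/def2-TZVP, 15.6 kcal/mol. In its class, 443 steps computed alike, the same change comes to -2.4 kcal/mol in the median and to between -2.7 kcal/mol and -1.9 kcal/mol in eight of ten: this step lies inside that span. What to allow for on a next step of this class computed alike: 0.5 kcal/mol around the barrier at M06-2X/def2-TZVP with the class's median added, as in eight of ten or more of these steps. This step's own sum, 15.7 kcal/mol, misses its barrier at ωB97M-V/def2-TZVP by 0.1 kcal/mol: within the allowance.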